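`CO[C:6](C)=[C:5]=O.C1COC([CH:7]=[O:9])O1>>CO[C@:6]1(C)[C:5](=O)[O:9][C@H:7]1C1OCCO1`

`CO[C:6](C)=[C:5]=O.FC(F)[CH:7]=[O:9]>>CO[C@@:6]1(C)[C:5](=O)[O:9][C@@H:7]1C(F)F`

As drawn, from left to right, either reaction is a [2+2] cycloaddition of a ketene with a carbonyl compound to a beta-lactone.

The 1,3-dioxolan-2-yl member and the difluoromethyl member differ in one group only, and that group sits right on C7, the aldehyde carbon, an atom that gains a bond. In the 1,3-dioxolan-2-yl member the group is a five-membered ring of three carbons and two oxygens, joined through the carbon between the two oxygens. In the difluoromethyl member it is one carbon carrying two fluorines and one hydrogen. The partner is the same ketene in both reactions: C6 carries a methoxy group and a methyl group, and C5 stands between C6 and the ketene oxygen. The aldehyde brings C7, which also holds one hydrogen, and its oxygen O9. Two bonds form in either reaction: C6-C7 and C5-O9. Nothing comes apart outright. C6-C5 drops to a single bond, and C7-O9 drops to a single bond. Each product is a beta-lactone with a four-membered ring. C6, C5, O9 and C7 make up that ring; C5 keeps its doubly bonded oxygen, and C6 keeps its methoxy and methyl groups.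

Which barrier is the lower is said only for gaps over 1.0 kcal/mol; all barriers here are electronic energies from one level, B3LYP-D3(BJ)/def2-SVP; for either member a barrier is the height above the separated molecules; both media use one set of geometries, optimised in the gas phase.

In the gas phase one finds a barrier of 8.8 kcal/mol for the 1,3-dioxolan-2-yl member and of 8.7 kcal/mol for the difluoromethyl member, a gap of 0.1 kcal/mol: too close to call.

In a conductor-like polarizable continuum model of acetonitrile the barrier is 10.9 kcal/mol for the 1,3-dioxolan-2-yl member and 9.6 kcal/mol for the difluoromethyl member; the difluoromethyl member's is the lower by 1.3 kcal/mol.

Set against the gas phase, the conductor-like model of acetonitrile moves the 1,3-dioxolan-2-yl member's barrier by +2.1 kcal/mol and the difluoromethyl member's by +0.9 kcal/mol; the gap between the two, counted as the difluoromethyl member's barrier less the 1,3-dioxolan-2-yl member's, changes from -0.1 kcal/mol to -1.3 kcal/mol, by 1.2 kcal/mol.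

Taking the counted pairs of the class together, 455 pairs of 355 reactions, a single barrier moves by a median of 0.9 kcal/mol, the gap of a pair by a median of 0.7 kcal/mol, signs left aside; eight of ten gaps stay within 1.5 kcal/mol; 332 of the pairs have a gap that is called in the gas phase: in the conductor-like model of acetonitrile the order is kept in 306 of these, turned round in 5 and too close to call in 21; this pair is one of those counted.

If a further pair of this class is in question, the gap in the gas phase stands for the gap in the conductor-like model of acetonitrile, give or take 1.5 kcal/mol in eight cases of ten; a single barrier moves further, though by less than twice as much: 0.9 kcal/mol in the median against 0.7 kcal/mol; how true the continuum model is lies outside these numbers.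

This pair's own move of the gap, 1.2 kcal/mol, lies within the 1.5 kcal/mol that covers eight cases of ten; and an order that cannot be called in the gas phase is called in the conductor-like model of acetonitrile: the lower barrier is the difluoromethyl member's.

How often such an estimate holds was counted on some computed cases of the class; for further cases it may hold less often.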